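`FC(F)[C:2]#[N+:9][S-:1].CO/[CH:4]=[CH:6]/C=O`

A single group separates the two reactions: C2 of the three-atom partner carries a difluoromethyl group in one member, `FC(F)C#[N+][S-]`, and a hydrogen in the other, `C#[N+][S-]`. Both partners meet the same alkene, `CO/[CH:4]=[CH:6]/C=O`, whose C4 bears a methoxy group and whose C6 bears an aldehyde group. With labels on the reacting atoms, the difluoromethyl member is `FC(F)[C:2]#[N+:9][S-:1].CO/[CH:4]=[CH:6]/C=O>>CO[C@H:4]1[C:2](C(F)F)=[N:9][S:1][C@@H:6]1C=O`, and the hydrogen member is `[CH:2]#[N+:9][S-:1].CO/[CH:4]=[CH:6]/C=O>>CO[C@H:4]1[CH:2]=[N:9][S:1][C@@H:6]1C=O`.

The drawings show what has to happen in each member. C2-C4 forms. S1-C6 forms. C4-C6 drops to a single bond. C2-N9 is drawn triple on the left and double on the right. N9 and S1 stay bonded to each other, and the formal charges on these two atoms are gone from the product, a five-membered ring. In that ring C2 is bonded to C4 and N9 and still carries its group. The varied group therefore stands directly on an atom that gains a bond, and its two fluorine atoms sit on the carbon attached to C2.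

Three questions open up from this. What does the exchange at C2 do to the barrier? Which of the two new bonds has come further at the transition state, in each member? Where does the step end?

For the energies, barriers are counted from the separated molecules; unless something else is named they are given in electronic energy, in the gas phase, at ωB97M-V/def2-TZVP//B3LYP-D3(BJ)/def2-SVP. In the calculation, from the hydrogen member to the difluoromethyl member the barrier in electronic energy above the separated molecules at ωB97M-V/def2-TZVP//B3LYP-D3(BJ)/def2-SVP in the gas phase goes down by 2.2 kcal/mol, from 11.7 kcal/mol to 9.5 kcal/mol.

Now the transition states, for which charges are IAO charges and bond orders are Wiberg bond orders in the IAO basis, at B3LYP-D3(BJ)/def2-SVP. The altered atom belongs to C2-C4, and S1-C6 stands at the other end of the partner. How do these two bonds compare in the difluoromethyl member? There, at the transition state of the difluoromethyl member, C2-C4 is further along than S1-C6. And in the hydrogen member? The optimised structure has the same answer in its own terms: C2-C4 is further along than S1-C6 at the transition state of the hydrogen member. On the position along the path, the transition state is early in both members. Setting the two structures side by side, the two members are about the same in the mean share of their change in bond order that the two forming bonds have made, the charge on C4, the charge on C6 and the synchronicity, all at the transition state.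

What remains are the atoms of the three-atom partner. C2 carries the group that was changed. What charge does it hold? In the calculation, the charge on C2 at the transition state of the hydrogen member, -0.04 e, is more negative than that at the transition state of the difluoromethyl member, 0.06 e. S1 gains a bond to C6 at the other end of the partner. What charge does that atom hold? Here, the charge on S1 at the transition state of the hydrogen member, 0.07 e, is more negative than that at the transition state of the difluoromethyl member, 0.11 e.

Next comes the end of the step, the ring product: the reaction energy in electronic energy between the separate, relaxed molecules of the two sides at ωB97M-V/def2-TZVP//B3LYP-D3(BJ)/def2-SVP in the gas phase for the difluoromethyl member, -48.1 kcal/mol, is lower than that for the hydrogen member, -41.7 kcal/mol. For a second view of the barriers, the barrier in electronic energy above the separated molecules at B3LYP-D3(BJ)/def2-SVP in the gas phase for the difluoromethyl member, 3.9 kcal/mol, is lower than that for the hydrogen member, 6.2 kcal/mol.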